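Notes to self on this rearrangement, starting from the drawing. The reactant is `C[NH:6][CH:1](C[OH:8])[C:4](O)=[O:2]`. C1 is the central carbon: it carries the methylamino nitrogen N6, the carboxyl carbon C4, and a methylene group that ends in the hydroxyl O8 with its proton H8. C4 bears the carbonyl oxygen O2 and one hydroxyl group. The product is `C[NH:6][C:4](O)([OH:2])[CH:1]1C[O:8]1`. There N6 sits on C4, O2 has become a hydroxyl oxygen carrying the former H8, and O8 is tied to C1, so a three-membered ring of C1, the methylene carbon and O8 has closed.

Bond bookkeeping. C4-N6 forms. O2-H8 forms. C1-O8 forms. O8-H8 breaks. C1-N6 breaks. The carbonyl bond C4-O2 drops to a single bond. The reacting atoms make a ring of six at the transition state.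

What would one expect from the structures alone? The forecaster reasoned that N6 is placed to lean onto C4 as the opening move. It thought that O2 would pull H8 off O8 only once the carbonyl had loosened. The freed O8 was then expected to close onto C1 while N6 lets go of C1. The forecaster pictured this as a path in two stages, with nitrogen addition as one stage and proton transfer plus ring closure as the other. The forecaster argued that the product gives up the carboxylic acid for an epoxide, so the transition state should be late. The forecaster concluded that so many bond changes at one saddle, with an amino shift and a lost carbonyl pi bond, should make the barrier very high.

Conventions for what comes next: bond orders are Wiberg bond orders in the IAO basis. Also, unless something else is named, an energy here is an electronic energy at B3LYP-D3(BJ)/def2-SVP in the gas phase, and a barrier is counted from the minimum at the reactant end of the path.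

Now walk the path from the reactant end. The thing to look at in the opening part of the stretch is the contact between N6 and C4, set against the proton on O8. The calculation gives a point there: 24% into the stretch of the path in which the bonds change, the electronic energy at B3LYP-D3(BJ)/def2-SVP in the gas phase stands at 39.3 kcal/mol above the minimum at the reactant end of the path; C4-N6 is 1.70 Å long (bond order 0.47), O2-H8 is 1.73 Å long (0.10), C1-O8 is 2.36 Å long (0.04), O8-H8 is 0.98 Å long (0.76), C1-N6 is 1.56 Å long (0.88).

On the sequence: the blind forecast that C4-N6 would change before O8-H8 along the path holds: along the path O8-H8 lags behind C4-N6. For the nitrogen's two bonds, along the path C4-N6 changes before C1-N6. For the proton, along the path O2-H8 and O8-H8 change together.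

Where does the saddle sit? In the calculation the transition state comes at 61% of the stretch of the path in which the bonds change. On its position: the blind forecast that the transition state would be late holds: judged by how far the bond changes have come, the transition state is late. For the epoxide closure relative to the nitrogen's new bond, at the transition state, C4-N6 is further along than C1-O8.

Next, look past the saddle, at where H8 now sits and at how C1 stands between N6 and O8. The calculation gives this point: 75% into the stretch of the path in which the bonds change, the electronic energy at B3LYP-D3(BJ)/def2-SVP in the gas phase stands at 66.5 kcal/mol above the minimum at the reactant end of the path; C4-N6 is 1.47 Å long (bond order 0.90), O2-H8 is 1.01 Å long (0.69), C1-O8 is 1.89 Å long (0.58), O8-H8 is 1.59 Å long (0.18), C1-N6 is 2.10 Å long (0.23).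

On the shape of the path: the blind forecast that the path would run in two stages does not hold: along the path the bonds change in one stage.

How high is the climb? The calculation gives a barrier of 72.5 kcal/mol in electronic energy above the minimum at the reactant end of the path at B3LYP-D3(BJ)/def2-SVP in the gas phase. With the second functional on the same geometries it gives a barrier of 74.2 kcal/mol in electronic energy above the minimum at the reactant end of the path at ωB97M-V/def2-TZVP//B3LYP-D3(BJ)/def2-SVP in the gas phase. On the height: the blind forecast of 70.0 kcal/mol for the barrier in electronic energy above the minimum at the reactant end of the path at B3LYP-D3(BJ)/def2-SVP in the gas phase lies 2.5 kcal/mol under the calculated value.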